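Question: how high is the barrier of the step below, and how long are its two changing bonds at the transition state? A forecaster saw only the structures, the bonds that change, the level, the medium and what was asked; it saw no number of the calculation. The reaction before it was `CC(C)(C)C[C@@H](C(=O)N[C@H]1CC[C@@H]2CN(S(=O)(=O)c3ccc(C(F)(F)F)cc3)C[C@@H]21)[N:9](C)CCC[CH2:1][Br:8]>>CC(C)(C)C[C@@H](C(=O)N[C@H]1CC[C@@H]2CN(S(=O)(=O)c3ccc(C(F)(F)F)cc3)C[C@@H]21)[N+:9]1(C)CCC[CH2:1]1.[Br-:8]`. The drawing shows a ring closure in which an amine expels bromide from its own chain. In the reactant, N9 carries a methyl group, a four-carbon chain and the carbon next to the amide carbonyl. C1 stands at the far end of that chain and bears Br8. N9-C1 forms and C1-Br8 breaks. The neutral reactant gives a cation with a five-membered ring and a bromide anion.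

The forecaster reasoned that a neutral molecule would give separated ions here. It argued that nothing in the gas phase would stabilise the growing charge. Two features should pull the barrier down. The tether should spare an entropy cost, and the amide hydrogen might fold toward the departing bromide in a weak contact. The new ammonium centre should also keep the ion pair tightly bound. Against this, the methyl group and the branched carbon on N9 should make its attack harder, and the carbonyl neighbour should make it a weaker nucleophile. Reaching the folded geometry might also cost some free energy. The forecaster weighed these effects and settled on one value for the barrier. It expected C1-Br8 to be stretched far beyond a normal length at the saddle point. It expected N9-C1 to be fairly advanced there, though clearly longer than a finished bond.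

Now the calculation. Barriers start from the reactant-side minimum, in gas-phase free energy (Grimme's treatment of low modes, 1 atm and 298 K). The origin of both energies and geometries is OrbMol v2 (a neural network potential). This step carries a 1.4 kcal/mol reaction energy, between the path's two minima, the products lying together as an ion pair. The ring closure has a 27.2 kcal/mol barrier. The blind forecast of 23.0 kcal/mol for the barrier turned out 4.2 kcal/mol too low. The barrier comes from one initial conformer.

The next question concerns the two bonds. The bond orders are of Wiberg's kind, by GFN2-xTB. The transition state shows an N9-C1 bond order of 0.37 in the transition state and a C1-Br8 bond order of 0.50. For the new bond, the product has N9-C1 of length 1.53 Å at the product end. The optimised transition state has N9-C1 measuring 2.00 Å at the saddle. The guess of 2.05 Å for N9-C1 lay 0.05 Å too long. On the bond to bromine, the reactant has C1-Br8 measuring 1.95 Å at the reactant end. The transition state has a C1-Br8 length of 2.56 Å in the transition state. The forecast of 2.60 Å for C1-Br8 proved 0.04 Å too long. The potential was built to copy ωB97M-V in def2-TZVPD. The uphill reaction energy belongs to the gas phase. A polar solvent stabilises the ammonium and bromide ions, and there such a ring closure runs downhill.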